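`COC1=[CH:3][C@@:2]2(C3OCCO3)[N:7]=[N:9][C@@H:5]1[N:8]=[N:10]2`

The bridgehead carbon C2 carries a dioxolane ring and is bonded to C3, a ring carbon with one hydrogen. The other bridgehead, C5, carries a hydrogen and is bonded to the carbon that holds the methoxy group, and that carbon is joined by a double bond to C3. Two bridges of two nitrogens each run between C2 and C5: one through N7 and N9, the other through N10 and N8. The methoxy group therefore sits next to C5, while the dioxolane ring sits directly on C2. Written out, the step is `COC1=[CH:3][C@@:2]2(C3OCCO3)[N:7]=[N:9][C@@H:5]1[N:8]=[N:10]2>>COc1[cH:5][n:9][n:7][c:2](C2OCCO2)[cH:3]1.[N:10]#[N:8]`. The step drawn here, read from left to right, is a retro-Diels-Alder loss of dinitrogen from the bicyclic adduct of an azine and an alkyne. Read from the drawing, C5-N8 and N10-C2 break, and N8 and N10 leave as dinitrogen, with N8-N10 rising from a double to a triple bond. The six remaining ring atoms, C2, C3, the methoxy-bearing carbon, C5, N9 and N7, stay in one ring, and that ring is aromatic in the product. From these structures one would expect two gains to push the step forward: the release of an exceptionally stable triple-bonded diatomic and the appearance of an aromatic ring. The forecaster reasoned that the bicycle with its two pyramidal bridgehead carbons should be eager to rehybridize. The forecaster judged the azo bridge a poor keeper of its bonds and expected an easy departure. It reasoned that the two gains should outweigh the loss of two ordinary carbon-nitrogen single bonds, and it expected a strongly negative reaction energy. The question now is how high the saddle point lies and what that figure depends on. Here the level is ωB97M-V/def2-TZVP//B3LYP-D3(BJ)/def2-SVP in the gas phase, energies are told in electronic energy and a barrier is measured from the reactant at its lowest located minimum, save where something else is named. The calculation gives a barrier of 2.1 kcal/mol above the reactant at its lowest located minimum, in electronic energy at ωB97M-V/def2-TZVP//B3LYP-D3(BJ)/def2-SVP in the gas phase for the loss of dinitrogen. The blind forecast of 12.0 kcal/mol for the barrier in electronic energy above the reactant at its lowest located minimum at ωB97M-V/def2-TZVP//B3LYP-D3(BJ)/def2-SVP in the gas phase came out 9.9 kcal/mol too high. Where the count starts is a choice of its own. The reactant end of the path offers a second zero, and from it the calculation reports a barrier of 2.1 kcal/mol above the minimum at the reactant end of the path, in electronic energy at ωB97M-V/def2-TZVP//B3LYP-D3(BJ)/def2-SVP in the gas phase. Next comes the method applied to fixed geometries. With the saddle point and the minima on both sides kept as optimised at B3LYP-D3(BJ)/def2-SVP, the barrier in electronic energy above the reactant at its lowest located minimum in the gas phase comes to 1.1 kcal/mol at B3LYP-D3(BJ)/def2-SVP, 1.9 kcal/mol at M06-2X/6-31G(d), 2.2 kcal/mol at ωB97X-D/6-311+G(d,p) and 2.1 kcal/mol at ωB97M-V/def2-TZVP. Two of these values can be set directly against the first one. Going from B3LYP-D3(BJ)/def2-SVP to M06-2X/6-31G(d)//B3LYP-D3(BJ)/def2-SVP, in electronic energy in the gas phase, moves the barrier, counted from the reactant at its lowest located minimum, by 0.8 kcal/mol: the two values count as about the same. Going from B3LYP-D3(BJ)/def2-SVP to ωB97X-D/6-311+G(d,p)//B3LYP-D3(BJ)/def2-SVP, in electronic energy in the gas phase, raises the barrier, counted from the reactant at its lowest located minimum, by 1.1 kcal/mol. What remains is where the step leads. The step ends with a reaction energy that comes to -64.9 kcal/mol between the minima at the two ends of the path, in electronic energy at ωB97M-V/def2-TZVP//B3LYP-D3(BJ)/def2-SVP in the gas phase. The path also shows a reaction energy that comes to -65.0 kcal/mol between the minima at the two ends of the path, in electronic energy at B3LYP-D3(BJ)/def2-SVP in the gas phase. The separated species have a reaction energy that comes to -62.6 kcal/mol between the separate, relaxed molecules of the two sides, in electronic energy at ωB97M-V/def2-TZVP//B3LYP-D3(BJ)/def2-SVP in the gas phase. The blind forecast of -65.0 kcal/mol for the reaction energy in electronic energy between the separate, relaxed molecules of the two sides at ωB97M-V/def2-TZVP//B3LYP-D3(BJ)/def2-SVP in the gas phase came out 2.4 kcal/mol too low.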